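What sits at the reacting atoms can be read off the drawn step `[H]/[N:7]=[C:5](/CC)C[CH:8](C)[C:1](C)=O>>CC[C:5]1([NH:7][C:1](C)=O)C[CH:8]1C`: C5 is an imine carbon bearing an ethyl group and a methylene group, N7 is the imine nitrogen and bears one hydrogen, C8 bears a methyl group and one hydrogen, and C1, bonded to C8, is the carbonyl carbon of an acetyl group. In this step a carbon-carbon bond forms, a carbon-nitrogen bond forms, a carbon-carbon bond breaks and a carbon-nitrogen double bond becomes a single bond; the steps of its class, steps that start from one molecule, taken from a public data set and computed anew, all share this pattern of bonds between the same elements. In the steps of one class the same bonds change and the same ones share an atom; the members have at most 10 non-hydrogen atoms. The reactant `[H]/[N:7]=[C:5](/CC)C[CH:8](C)[C:1](C)=O` is an open-chain ketone with an imine in the same chain: the methylene group links C5 to C8, so five atoms run in a row from N7 through C5, the methylene carbon and C8 to C1. In the reactant, C1 and N7 share no bond, and C5 and C8 share none. C8-C1 breaks, and the acetyl group is detached from C8; C1-N7 forms, and that group is attached to the nitrogen. C8-C5 forms across the methylene carbon, and C5-N7 drops to a single bond. At the saddle point the reacting atoms C1, C5, C8 and N7 form a ring of four atoms. The product `CC[C:5]1([NH:7][C:1](C)=O)C[CH:8]1C` is an acetamide on a cyclopropane: the new three-membered ring holds C5, C8 and the methylene carbon, C5 now bears the ethyl group and the amide nitrogen N7, C8 bears the methyl group and one hydrogen, and N7 bears one hydrogen and the acetyl group. Gas phase, electronic energies, barriers from the minimum at the reactant end of the path; the geometries come from B3LYP-D3(BJ)/def2-SVP. 76.0 kcal/mol at B3LYP/def2-SVP, 75.0 kcal/mol at B3LYP-D3(BJ)/def2-SVP: this step's barrier moves by -1.0 kcal/mol between the two. Its class, 101 steps computed alike, has a median of -0.6 kcal/mol for that change, with eight of ten from -1.7 kcal/mol to 0.0 kcal/mol: this step lies inside that span. Between B3LYP/def2-SVP and B3LYP-D3(BJ)/def2-SVP the class moves by -0.6 kcal/mol in the median, less than the scatter around it: what counts on a next step of this class computed alike is the allowance, 1.1 kcal/mol around the barrier at B3LYP/def2-SVP with the median added: it held in eight of ten or more of these steps. This step itself: 76.0 kcal/mol at B3LYP/def2-SVP against 75.0 kcal/mol at B3LYP-D3(BJ)/def2-SVP, 1.0 kcal/mol apart; with the median added 75.4 kcal/mol, 0.4 kcal/mol apart: within the allowance. This step belongs to the 101 steps counted.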